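From `C/[CH:6]=[C:4](\Cl)C(=[OH+])[CH:3]=[CH2:1]>>C[C@H:6]1[CH2:1][CH+:3]C(O)=[C:4]1Cl` the bonds to be made and broken can be read directly: C1-C6 forms, and no bond breaks outright. C1-C3 drops to a single bond. C4-C6 drops to a single bond as well. The reactant is an open chain of six carbon atoms with a protonated carbonyl group in it, and a carbon-carbon double bond stands on each side of that group. Its positive charge is drawn on the carbonyl oxygen, which carries one hydrogen. The product is a five-membered carbon ring, and its positive charge is drawn on a ring carbon. The two structures are isomers, each with one formal positive charge. As drawn, from left to right, this step is a Nazarov cyclisation.

At one end of the reacting stretch, C1 is a methylene end with two hydrogens, doubly bonded in the reactant to C3, which bears one hydrogen. C3 stands directly on the carbonyl carbon. On the other side of that carbon stands C4, which bears a chlorine atom and is doubly bonded to C6. C6 bears one hydrogen and the methyl group that ends the chain. The new bond C1-C6 therefore joins the two ends of a stretch of five carbons: C1, C3, the carbonyl carbon, C4 and C6. Of the two atoms that are joined, C1 bears only hydrogens, while C6 bears the methyl group, and C4, next to C6, bears the chlorine. In the product, C1 is a ring methylene between C3 and C6. C6 is a ring carbon bonded to C1 and C4, and it still bears its hydrogen and its methyl group; it is drawn with a defined configuration, as a stereocentre that the reactant lacks. C3 bears one hydrogen and now carries the formal positive charge. The oxygen is a hydroxyl group on the carbon between C3 and C4, and that carbon is doubly bonded to C4, which keeps its chlorine.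

How far a bond has come means the share that it has made of its change in Wiberg bond order between the path's two ends; energies are electronic, at B3LYP-D3(BJ)/def2-SVP, in the gas phase, counted from the minimum at the reactant end of the path. This step's barrier is 14.7 kcal/mol and its reaction energy -8.5 kcal/mol. At the saddle point C1-C6 measures 2.16 Å (bond order 0.40). At the saddle point the forming bond has come 38% of its way; its class, 134 steps computed alike, has a median of 40%, with eight of ten from 33% to 50%: this step lies inside that span. Of these steps the half with a reaction energy of -5.8 kcal/mol or under has its saddle points at a median of 36%, the other half at 46%: in this class the bonds have come less far at the saddle points of the steps with the lower reaction energies; this step is of the half with the lower reaction energies. Its class beside two others computed alike, in the order of their median reaction energies; each gives that median and the median of how far the bonds have come at the saddle points: a 1,3-dipolar cycloaddition of a nitrile ylide to an imine, 31 steps: -57.1 kcal/mol, 26%; a [3,3]-sigmatropic rearrangement of an allylic imidate to an amide (the Overman type), 97 steps: -19.2 kcal/mol, 45%; this step's class, 134 steps: -5.8 kcal/mol, 40%. Within 10 points of the median of this step's class: there lie eight of ten or more of its steps, and so much a next step of the class has to allow for; less far the lower that next step's reaction energy.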